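`[Rh+2:4]<-1<-2<-3<-4(<-[cH-]5[cH]1[cH]2[cH]4[cH]53)(<-[n:6]1c(cc(nc1C)[C@@H]1COC2(CCCCC2)O1)-c1[cH:1]cccc1)[O:5]C(C(C)(C)C)=[O:3]`

A pyrimidine sits on rhodium Rh4 through its ring nitrogen N6. A phenyl ring is attached at the carbon next to N6, a methyl group occupies the carbon between the two ring nitrogens, and a spiroketal, a dioxolane ring sharing a single carbon with a cyclohexane ring, lies on the carbon next to the other ring nitrogen. `[Rh+2:4]<-1<-2<-3<-4(<-[cH-]5[cH]1[cH]2[cH]4[cH]53)(<-[n:6]1c(cc(nc1C)[C@@H]1COC2(CCCCC2)O1)-c1[cH:1]cccc1)[O:5]C(C(C)(C)C)=[O:3]>>[Rh+2:4]1<-2<-3<-4<-5(<-[O:5]=C(C(C)(C)C)[OH:3])(<-[n:6]6c(nc([C@H]7OC8(OC7)CCCCC8)cc6-c6[c:1]1cccc6)C)<-[cH]1[cH]2[cH]3[cH-]4[cH]51` At the start Rh4 holds cyclopentadienyl and pivalate. The pivalate holds Rh4 through O5, and O3 stands free. At the start C1 is within reach of Rh4, a contact that is not drawn. The step is a metalation of an aromatic carbon by rhodium, with the proton passed to a bound carboxylate. In the drawing Rh4-C1 and H1-O3 form while C1-H1 breaks. At the end, C1 and N6 complete a metallacycle on Rh4, and pivalic acid stays on the metal through O5. Both energies and geometries rest on a neural network potential, OrbMol v2. The complex is a singly charged cation, computed without a counterion. Opening the carboxylate chelate comes before this step and is not in the barrier.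

The forecaster had the kind of step, the drawing and a short note on the start, and no number. It judged the starting complex well set up: the ring nitrogen already held the metal, C1 leaned on Rh4 side-on with its hydrogen, and the pivalate hung by a single oxygen, leaving O3 free and basic, so only a proton shuttle remained. It reasoned that cationic rhodium under bare cyclopentadienyl was electrophilic enough to acidify H1, and that the tert-butyl group made the carboxylate oxygen slightly more basic, which together pointed to a low barrier. The remaining cost, it thought, lay in turning the aryl ring toward the plane of the pyrimidine and in some strain from the methyl group beside the nitrogen, while the distant spiroketal did little and nothing in the gas phase stabilised the charge. It placed the saddle point late in metal-carbon contact, with C1 almost bonded to Rh4 and the hydrogen between C1 and O3. For the end it weighed a strong metal-aryl bond in a metallacycle against the trade of a carboxylate anion donor for a weaker neutral acid held through its carbonyl oxygen, and it settled on a mildly downhill step.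

The calculation gave the following geometries. At the start Rh4-C1 is 2.50 Å, at the saddle point 2.21 Å, at the end 2.03 Å. The guess for Rh4-C1 at the saddle point, 2.20 Å, came out 0.01 Å too short. At the start C1-H1 is 1.09 Å, at the saddle point 1.27 Å. For C1-H1 at the saddle the guess stood at 1.35 Å, 0.08 Å too long. H1-O3 passes from 1.41 Å at the transition state to 0.98 Å at the end. At the transition state the angle C1-H1-O3 comes to 160°. The angle N6-Rh4-C1 is 78° in the transition state and 79° at the end. Rh4-O5 is 2.02 Å at the start, 2.07 Å in the transition state and 2.14 Å at the end. The angle O5-Rh4-C1 is 101° at the saddle.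

OrbMol v2 approximates ωB97M-V/def2-TZVPD; a small network taught at this level on like steps corrected its electronic energies. Zero-point energy is left out of the electronic energies, while a hydrogen moves in this step. Gas-phase electronic energy is meant, counted from the starting form. This step has a 3.7 kcal/mol barrier. The barrier is that of one starting conformer. For the barrier the forecast was 7.0 kcal/mol, 3.3 kcal/mol too high. The step ends 16.6 kcal/mol below its start, which leaves an activation barrier of 20.3 kcal/mol for the way back. For end minus start the guess was -6.0 kcal/mol, 10.6 kcal/mol too high.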